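What comes to mind at first sight of `N1(C(=O)C)c2[c:5]([cH:1][c:2](-c3cc(C(=O)N)ccc3)cc2)N(Cc2ccccc2)C[C@@H]1CC.[CH3:9]>>c1(cc(ccc1)[C:2]1[C@@H:1]([C:5]2N(Cc3ccccc3)C[C@H](CC)N(C=2C=C1)C(=O)C)[CH3:9])C(=O)N`?

The forecaster thought of a step that should break nothing apart from the pi character of the ring. It reasoned that the transition state should be early.

The drawing shows an attack of a small carbon radical at a ring carbon of a six-membered aromatic ring.

What does the drawing hold? In the substrate, C1 carries a hydrogen and lies between two substituted ring carbons. C2 bears the aryl ring with its carbamoyl group, and C5 bears the nitrogen with the benzyl group. C9 is the carbon of the methyl radical. In the product, C1 carries the methyl group, its bonds to C2 and C5 are drawn single, and the unpaired electron is drawn on C2.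

How high should the barrier be? The forecaster thought that the ring should begin to give up its pi character while a strong sigma bond should only be starting to form. It reasoned that this should cost energy. The forecaster expected the aryl group on C2 to stabilise spin there and lower the barrier. The nitrogen on C5 could help through its lone pair, but the forecaster thought the electron-rich ring unfavourable to a mildly nucleophilic radical. The forecaster judged the two neighbours of C1 a slight hindrance to so small a radical. It assumed that dispersion attraction to the large substrate would slightly lower the barrier. The forecaster concluded with a single figure for the barrier.

How long should the forming bond be? The forecaster pictured C1-C9 as remaining long at an early transition state, similar to other methyl additions to arenes.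

Now the energy. Gas-phase electronic energy is meant, measured from the isolated molecules. The source of both energies and geometries is a neural network potential, OrbMol v2.

The computation shows a barrier of 4.7 kcal/mol. The blind guess of 6.5 kcal/mol for the barrier came out 1.8 kcal/mol too high. The barrier rests on one initial conformer.

How far apart do the two sides lie? The step comes with a reaction energy of -21.6 kcal/mol between the separate, relaxed molecules of both sides.

What of the two ring bonds at C1? The substrate shows a C1-C2 separation of 1.39 Å in the path's first minimum beside C5-C1 at 1.40 Å at the start of the path. The saddle point has C1-C2 measuring 1.41 Å at the transition state beside a C5-C1 separation of 1.42 Å at the saddle. The optimised structure on the other side has C1-C2 of length 1.51 Å in the path's last minimum beside a C5-C1 length of 1.50 Å at the product end of the path.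

What remains is the new bond. The calculation gives a C1-C9 length of 1.55 Å at the product end of the path. The saddle point shows C1-C9 of length 2.21 Å at the saddle point. The forecast of 2.31 Å for C1-C9 turned out 0.10 Å too long. The potential was trained to match ωB97M-V with def2-TZVPD. To match DFT on like steps, the energy of the separated reactants was raised by four tenths of a kcal/mol.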